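I start with what the forecaster could see. It had the two drawn structures, the list of bonds that change, the level of theory and the medium. It had no energy, no length and no bond order from the calculation.

The reactant is `[H]/[N:6]=[C:3](\C)C[NH:1][C:8](=O)O`. I read it slowly. N6 is an imine nitrogen and it carries a hydrogen. C3 is the imine carbon and it carries a methyl group. A methylene carbon links C3 to N1. N1 carries a hydrogen and the carbamic acid carbon C8.

The product is `C[C@@:3]1([NH:6][C:8](=O)O)C[NH:1]1`. Now C3, the methylene carbon and N1 make a ring of three atoms. The carboxyl group has moved. It sits on N6.

I commit to the bookkeeping. N1-C3 forms. C8-N6 forms. N1-C8 breaks. C3-N6 drops to a single bond. Two bonds form and one breaks, all in the same step. The reacting atoms N1, C3, N6 and C8 form a ring of four atoms at the transition state.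

Now the forecast. The forecaster reasoned that the lone pair on N6 would attack C8. It reasoned that N1 could add to C3 only once its bond to C8 had loosened. The forecaster expected the bond from C8 to N6 to be substantially made at the transition state, with C8 looking like a tetrahedral carbon. It thought that the ring-closing bond should still be long at that point. On the barrier, the forecaster argued that a small ring would be costly to build. It reasoned that the methyl group on C3 would make that carbon harder to reach. It thought that three bonds reorganising at once should demand much distortion. The forecaster assumed that the gas phase would give no relief for developing charge separation. The forecaster expected a high barrier for these reasons. With one forming bond mostly made, the other partway and the breaking bond partly gone, the forecaster judged that the transition state would be central.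

Geometry comes next. I take the ring closure. The optimised saddle point has N1-C3 at 1.77 Å at the transition state. The forecast of 2.00 Å for N1-C3 is 0.23 Å longer than the calculated value. For scale, the finished ring bond is N1-C3 at 1.46 Å at the product end of the path.

Then the transfer of the carboxyl group. At the saddle point I find C8-N6 at 1.59 Å at the transition state. On that distance: the forecast of 1.65 Å for C8-N6 is 0.06 Å longer than the calculated value and counts as a hit. The bond settles to C8-N6 at 1.37 Å at the product end of the path.

The bond that breaks has no guess to judge, yet I want it for completeness. It starts as N1-C8 at 1.36 Å at the reactant end of the path and stands as N1-C8 at 1.67 Å at the transition state. Side by side, C8-N6 at the transition state, 1.59 Å, is shorter than N1-C8, 1.67 Å.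

How far has each bond come? I need a convention: charges are IAO charges and bond orders are Wiberg bond orders in the IAO basis, at B3LYP-D3(BJ)/def2-SVP. In the calculation, N1-C3 has made 55% of its change in bond order at the transition state. Likewise C8-N6 has made 63% of its change in bond order, and N1-C8 has made 47% of its change in bond order. Between the two bonds at C8, C8-N6 is further along than N1-C8 at the transition state. The imine bond shows a bond order of 1.26 for C3-N6 at the transition state. As a summary figure, on average the three forming and breaking bonds stand at 55% of their change in bond order. The step also has a synchronicity of 0.93 at the transition state. As for where the saddle point lies along the path, the blind forecast that the transition state would be central holds: the transition state is central.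

Do the charges move? C3 carries 0.19 e on C3 at the reactant end of the path and 0.28 e on C3 at the transition state. C8 carries 0.57 e on C8 at the reactant end of the path and 0.58 e on C8 at the transition state.

Now the energies. A convention again: what follows is electronic energy at M06-2X/def2-TZVP on geometries from B3LYP-D3(BJ)/def2-SVP in the gas phase wherever nothing else is named, with each barrier counted from the minimum at the reactant end of the path. The two ends of the path are separated by a reaction energy of 16.0 kcal/mol in electronic energy between the minima at the two ends of the path at M06-2X/def2-TZVP//B3LYP-D3(BJ)/def2-SVP in the gas phase. The climb to the four-membered saddle point comes out as a 68.0 kcal/mol barrier in electronic energy above the minimum at the reactant end of the path at M06-2X/def2-TZVP//B3LYP-D3(BJ)/def2-SVP in the gas phase. The blind forecast of 41.0 kcal/mol for the barrier in electronic energy above the minimum at the reactant end of the path at M06-2X/def2-TZVP//B3LYP-D3(BJ)/def2-SVP in the gas phase lies 27.0 kcal/mol under the calculated value.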